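The forecaster saw the two drawn molecules, the bonds that change, the level and the medium, and it saw no number from the calculation. Partner A is `O=[C:5]=[CH:8]Cl`, which bears C5 and C8, and partner B is `[O:2]=[CH:4]c1cc(F)cc(F)c1`, which bears O2 and C4. In the drawn product these two have closed into a four-membered ring that carries a chlorine and a difluorophenyl group on neighbouring carbons. Read by atoms, C8 holds the chlorine and C4 holds the difluorophenyl group. Two bonds form, C8-C4 and C5-O2, while C8-C5 and C4-O2 drop to single bonds.

The forecaster reasoned that O2 would be the nucleophilic end of partner B and that C5 would be the electrophilic end of partner A. From this it expected the carbon-oxygen bond to form ahead of the carbon-carbon bond. At the saddle point C5-O2 should therefore be a partly made bond, and C8-C4 should still be long. The forecaster thought the chlorine on C8 would help C5-O2, and it thought the two fluorines would hurt that bond. It expected these two effects to cancel in part. It reasoned that closing the ring would force both partners out of shape, and it reasoned that the lone pair on O2 would be a weak nucleophile. The forecaster judged that these points would fix the barrier from the complex of the two partners. The forecaster concluded that one bond partly made and the other only starting would put the transition state in a central position on the path.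

Now to the optimised structures. The path has a single stage. The first thing I check on a saddle point is the distance between the atoms that must join. The optimised structure has a C5-O2 distance of 1.72 Å at the transition state. The forecast of 1.80 Å for C5-O2 came out 0.08 Å too long, which counts as a hit. The other new bond comes next, and the saddle point has a C8-C4 distance of 2.46 Å. The forecast of 2.30 Å for C8-C4 came out 0.16 Å too short. For scale, the closed ring has a C5-O2 distance of 1.37 Å at the product end of the path and a C8-C4 distance of 1.56 Å.

Distances are only part of what a chemist wants to see at this point, and bond orders come next. Bond orders are Wiberg bond orders in the IAO basis and charges are IAO charges, at B3LYP-D3(BJ)/def2-SVP. At the saddle point the calculation has C5-O2 with a bond order of 0.48 at the transition state and C8-C4 with a bond order of 0.22. The two double bonds of the drawn partners show C8-C5 with a bond order of 1.37 and C4-O2 with a bond order of 1.36. C5-O2 stands at 46% of its change in bond order, while C8-C4 stands at 23% of its change in bond order. On average the two forming bonds stand at 34% of their change in bond order. The blind forecast that the transition state would be central does not hold: the saddle point is early. C5-O2 is further along than C8-C4 at the transition state.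

Then comes the cost of reaching that geometry. Unless something else is named, an energy here is an electronic energy with zero-point energy at ωB97M-V/def2-TZVP on geometries from B3LYP-D3(BJ)/def2-SVP in the gas phase, and a barrier is counted from the complex of the two partners. The bill opens with 20.1 kcal/mol of electronic energy to distort partner A into its transition-state shape at B3LYP-D3(BJ)/def2-SVP in the gas phase. Next on the bill stands 5.7 kcal/mol of electronic energy to distort partner B into its transition-state shape at B3LYP-D3(BJ)/def2-SVP in the gas phase. Against these two stands an electronic interaction energy of -12.7 kcal/mol between the two distorted partners at the transition state at B3LYP-D3(BJ)/def2-SVP in the gas phase. The 20.1 kcal/mol of electronic energy to distort partner A, the 5.7 kcal/mol of electronic energy to distort partner B and the electronic interaction energy of -12.7 kcal/mol between them add up to the barrier of 13.1 kcal/mol in electronic energy above the separated molecules at B3LYP-D3(BJ)/def2-SVP in the gas phase. For the ring closure overall, the calculation gives a -26.7 kcal/mol reaction energy in electronic energy with zero-point energy between the minima at the two ends of the path at ωB97M-V/def2-TZVP//B3LYP-D3(BJ)/def2-SVP in the gas phase. The number a chemist wants for this step is a 24.1 kcal/mol barrier in electronic energy with zero-point energy above the complex of the two partners at ωB97M-V/def2-TZVP//B3LYP-D3(BJ)/def2-SVP in the gas phase. The blind forecast of 30.0 kcal/mol for the barrier in electronic energy with zero-point energy above the complex of the two partners at ωB97M-V/def2-TZVP//B3LYP-D3(BJ)/def2-SVP in the gas phase came out 5.9 kcal/mol too high.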